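`COc1ccc([C@@H:8]2[CH:6]=[CH:2][O:1]2)cc1`

Let us start with what stands on the board. The reactant holds a ring of four atoms, one oxygen and three carbons. C8 carries a para-methoxyphenyl group and one hydrogen, and its ring neighbours are O1 and C6. O1 links C8 to C2, and C2 carries a double bond to C6. Neither C2 nor C6 has a substituent beyond its hydrogen. Here is the whole step: `COc1ccc([C@@H:8]2[CH:6]=[CH:2][O:1]2)cc1>>COc1ccc(/[CH:8]=[CH:6]/[CH:2]=[O:1])cc1`. We read off that O1-C8 breaks, O1-C2 rises to a double bond, C6-C8 rises to a double bond, and C2-C6 drops to a single bond.

As drawn, from left to right, this step is a four-electron ring opening of a 2H-oxete.

What should we look for? The forecaster expected the tight angles of the ring to be relieved on opening. It reasoned that the product should gain conjugation running from the aryl ring through the new alkene to the carbonyl. The forecaster concluded that the step should run downhill. For the climb, the forecaster argued that the saddle point should share in the same relief. It reasoned that the aryl group should conjugate with the orbital emerging at C8. The electron-rich ring should also stabilise the partial positive character developing there. The forecaster concluded that these effects should ease the barrier.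

Now we need a convention for the energies: barriers are counted from the reactant at its lowest located minimum; unless something else is named they are given in electronic energy, in the gas phase, at ωB97M-V/def2-TZVP//B3LYP-D3(BJ)/def2-SVP. The calculation gives the saddle point a barrier of 18.8 kcal/mol in electronic energy above the reactant at its lowest located minimum at ωB97M-V/def2-TZVP//B3LYP-D3(BJ)/def2-SVP in the gas phase. The blind forecast of 23.0 kcal/mol for the barrier in electronic energy above the reactant at its lowest located minimum at ωB97M-V/def2-TZVP//B3LYP-D3(BJ)/def2-SVP in the gas phase lies 4.2 kcal/mol over the calculated value.

We now walk through the kinds of energy, starting from this bare electronic value. Zero-point energy comes next, with a barrier of 17.6 kcal/mol in electronic energy with zero-point energy above the reactant at its lowest located minimum at ωB97M-V/def2-TZVP//B3LYP-D3(BJ)/def2-SVP in the gas phase. Enthalpy brings a barrier of 17.5 kcal/mol in enthalpy above the reactant at its lowest located minimum at ωB97M-V/def2-TZVP//B3LYP-D3(BJ)/def2-SVP in the gas phase. For free energy we write down a barrier of 18.0 kcal/mol in free energy (harmonic, 1 atm) above the reactant at its lowest located minimum at ωB97M-V/def2-TZVP//B3LYP-D3(BJ)/def2-SVP in the gas phase. Treating the low modes after Grimme gives a barrier of 17.8 kcal/mol in free energy (low modes after Grimme, 1 atm) above the reactant at its lowest located minimum at ωB97M-V/def2-TZVP//B3LYP-D3(BJ)/def2-SVP in the gas phase.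

The standard state is the reference concentration that every dissolved species is taken to have, so that free energies of different species can be compared. On the molar reference, the harmonic treatment gives a barrier of 18.0 kcal/mol in free energy (harmonic, 1 M) above the reactant at its lowest located minimum at ωB97M-V/def2-TZVP//B3LYP-D3(BJ)/def2-SVP in the gas phase. The Grimme treatment on that same reference gives a barrier of 17.8 kcal/mol in free energy (low modes after Grimme, 1 M) above the reactant at its lowest located minimum at ωB97M-V/def2-TZVP//B3LYP-D3(BJ)/def2-SVP in the gas phase.

The minimum at the reactant end of the path is a starting point of its own. From there the calculation has a barrier of 18.8 kcal/mol in electronic energy above the minimum at the reactant end of the path at ωB97M-V/def2-TZVP//B3LYP-D3(BJ)/def2-SVP in the gas phase.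

Where does the step lead? The two ends of the path stand apart by a reaction energy of -27.7 kcal/mol in electronic energy between the minima at the two ends of the path at ωB97M-V/def2-TZVP//B3LYP-D3(BJ)/def2-SVP in the gas phase. The geometry level on its own has a reaction energy of -34.4 kcal/mol in electronic energy between the minima at the two ends of the path at B3LYP-D3(BJ)/def2-SVP in the gas phase. Then comes a reaction energy of -29.3 kcal/mol in electronic energy between the separate, relaxed molecules of the two sides at ωB97M-V/def2-TZVP//B3LYP-D3(BJ)/def2-SVP in the gas phase. The blind forecast of -29.0 kcal/mol for the reaction energy in electronic energy between the separate, relaxed molecules of the two sides at ωB97M-V/def2-TZVP//B3LYP-D3(BJ)/def2-SVP in the gas phase lies 0.3 kcal/mol over the calculated value and counts as a hit.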